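`C=[CH:6][C:8](C)(N)[CH:7](N)[NH2:5]`

At the saddle point the reacting atoms form a ring of six: H6, C6, C8, C7, N5 and H5. The starting molecule is `C=[CH:6][C:8](C)(N)[CH:7](N)[NH2:5]`, in which C6 carries H6 and is joined to C8, C8 is joined to C7, C7 bears the amino nitrogen N5, and N5 carries H5. Going round this ring, three bonds break and one forms. C6-H6 breaks, C8-C7 breaks and N5-H5 breaks, while H5-H6 forms and leaves as `[H][H]`. What remains of the carbon skeleton falls into two fragments. In `C=[C:6]=[C:8](C)N` the bond C8-C6 rises to a double bond, and in `[H]/[N:5]=[CH:7]\N` the bond C7-N5 rises to a double bond. The whole step reads `C=[CH:6][C:8](C)(N)[CH:7](N)[NH2:5]>>C=[C:6]=[C:8](C)N.[H]/[N:5]=[CH:7]\N.[H][H]`.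

The saddle point and the minima on either side of it were optimised at B3LYP-D3(BJ)/def2-SVP; each further level enters as a single point on those structures. Two questions are then open for this case. How far does the barrier differ when the level is changed, and what part does the dispersion term play? A convention is needed at this point: barriers are counted from the minimum at the reactant end of the path; unless something else is named they are given in electronic energy, in the gas phase, at B3LYP-D3(BJ)/def2-SVP.

The dispersion term is taken up at the outset: at B3LYP-D3(BJ)/def2-SVP, in electronic energy, the D3(BJ) dispersion term moves the barrier, counted from the minimum at the reactant end of the path, by 0.3 kcal/mol, which counts as about the same. Next comes the change of level in both respects, and here in electronic energy in the gas phase, the change from B3LYP-D3(BJ)/def2-SVP to M06-2X/def2-TZVP//B3LYP-D3(BJ)/def2-SVP raises the barrier, counted from the minimum at the reactant end of the path, by 15.3 kcal/mol. For the remaining level, in electronic energy in the gas phase, the change from B3LYP-D3(BJ)/def2-SVP to ωB97M-V/def2-TZVP//B3LYP-D3(BJ)/def2-SVP raises the barrier, counted from the minimum at the reactant end of the path, by 17.7 kcal/mol.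

With the shifts in hand the barriers themselves can be set out for this fragmentation: the barrier in electronic energy above the minimum at the reactant end of the path in the gas phase, always with the saddle point and the minima on both sides as optimised at B3LYP-D3(BJ)/def2-SVP, comes to 77.5 kcal/mol at B3LYP-D3(BJ)/def2-SVP, 77.1 kcal/mol at B3LYP/def2-SVP, 92.7 kcal/mol at M06-2X/def2-TZVP and 95.2 kcal/mol at ωB97M-V/def2-TZVP.

How much energy separates the two ends of the path? For the geometry's own level the calculation finds a reaction energy in electronic energy between the minima at the two ends of the path at B3LYP-D3(BJ)/def2-SVP in the gas phase that comes to 37.7 kcal/mol. With the dispersion term left out, the same quantity appears as a reaction energy in electronic energy between the minima at the two ends of the path at B3LYP/def2-SVP//B3LYP-D3(BJ)/def2-SVP in the gas phase that comes to 33.7 kcal/mol. The third level in the series yields a reaction energy in electronic energy between the minima at the two ends of the path at M06-2X/def2-TZVP//B3LYP-D3(BJ)/def2-SVP in the gas phase that comes to 43.9 kcal/mol. The series closes with a reaction energy in electronic energy between the minima at the two ends of the path at ωB97M-V/def2-TZVP//B3LYP-D3(BJ)/def2-SVP in the gas phase that comes to 45.1 kcal/mol.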